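Let us put the two molecules on the board and read them as drawn: `COC(=O)C[C:7]#[N+:1][S-:6]` and `c1csc([CH:9]=[CH2:4])c1`. In the first molecule, C7 carries a methylene group, and that methylene carries a methyl ester group. C7 is triply bonded to N1, N1 bears a formal positive charge, and the terminal S6 bears a formal negative charge. In the second molecule, the vinyl group has two distinct ends: C9 carries the thiophene ring, attached at the ring carbon next to the ring sulfur, and C4 is a bare methylene end.

C7 and S6 must each find a partner on the vinyl group, and there are two ways to pair them. On the path we call substituted carbon at carbon, C7-C9 and S6-C4 form: `COC(=O)C[C:7]#[N+:1][S-:6].c1csc([CH:9]=[CH2:4])c1>>COC(=O)C[C:7]1=[N:1][S:6][CH2:4][C@H:9]1c1cccs1`. On the path we call substituted carbon at sulfur, C7-C4 and S6-C9 form: `COC(=O)C[C:7]#[N+:1][S-:6].c1csc([CH:9]=[CH2:4])c1>>COC(=O)C[C:7]1=[N:1][S:6][C@@H:9](c2cccs2)[CH2:4]1`. Each product carries a five-membered ring. The thiophene ring ends up beside C7 in one product and beside S6 in the other.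

What could one guess from the drawings alone? The forecaster reasoned that C7 would be the electrophilic end of the first molecule and S6 the soft, nucleophilic end. It reasoned that the bare methylene end C4 would donate best into C7, and it thought that the thiophene ring could carry any positive or radical character building at C9. The forecaster judged that the thiophene ring on C9 would press against the ester-bearing chain on C7 if those two carbons bonded. It thought that the ring would sit more comfortably beside a forming carbon-sulfur bond. The forecaster expected that the substituted carbon at sulfur path would have the lower barrier, and it guessed a definite gap between the two.

What follows is electronic energy at ωB97M-V/def2-TZVP on geometries from B3LYP-D3(BJ)/def2-SVP in the gas phase wherever nothing else is named, with each barrier counted from the separated molecules. On the question of the two barriers, the blind forecast that the substituted carbon at sulfur path would have the lower barrier does not hold: the barrier in electronic energy above the separated molecules at ωB97M-V/def2-TZVP//B3LYP-D3(BJ)/def2-SVP in the gas phase on the substituted carbon at carbon path, 4.4 kcal/mol, is lower than that on the substituted carbon at sulfur path, 6.9 kcal/mol. The blind forecast of 3.0 kcal/mol for the gap by which the substituted carbon at sulfur path would lie below the other, both barriers taken in electronic energy above the separated molecules at ωB97M-V/def2-TZVP//B3LYP-D3(BJ)/def2-SVP in the gas phase, came out 5.5 kcal/mol too large.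

Now we go to the transition states and ask how far each pair of bonds has come when the energy peaks. Bond orders are Wiberg bond orders in the IAO basis, at B3LYP-D3(BJ)/def2-SVP. We start with the path that pairs C7 with C9. C7-C9 has covered 29% of the way to its product bond order at the transition state of the substituted carbon at carbon path, and S6-C4 has covered 33% of the way to its product bond order. At the transition state of the substituted carbon at carbon path, S6-C4 and C7-C9 are about equally far along. Now we turn to the path that pairs C7 with C4. C7-C4 has covered 30% of the way to its product bond order at the transition state of the substituted carbon at sulfur path, and S6-C9 has covered 18% of the way to its product bond order.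

Where do these saddle points stand along their paths? In the calculation, the transition state is early in both paths. Set side by side, the mean share of their change in bond order that the two forming bonds have made at the transition state of the substituted carbon at sulfur path, 24%, is smaller than that at the transition state of the substituted carbon at carbon path, 31%. Then comes the balance between the two forming bonds, and here the synchronicity at the transition state of the substituted carbon at sulfur path, 0.76, is smaller than that at the transition state of the substituted carbon at carbon path, 0.94.

Beyond the saddle points lie the two products. The reaction energy in electronic energy between the separate, relaxed molecules of the two sides at ωB97M-V/def2-TZVP//B3LYP-D3(BJ)/def2-SVP in the gas phase on the substituted carbon at sulfur path, -53.1 kcal/mol, and that on the substituted carbon at carbon path, -52.8 kcal/mol, are about the same.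

That brings us back to the fork on the board. The substituted carbon at carbon path is favoured over the substituted carbon at sulfur path, of the paths computed, and the barrier in electronic energy above the separated molecules at ωB97M-V/def2-TZVP//B3LYP-D3(BJ)/def2-SVP in the gas phase of the substituted carbon at carbon path lies 2.5 kcal/mol below that of the substituted carbon at sulfur path. The levels tried split on this verdict. Last we look at the level that supplied the geometries, where the barrier in electronic energy above the separated molecules at B3LYP-D3(BJ)/def2-SVP in the gas phase on the substituted carbon at sulfur path, 0.0 kcal/mol, and that on the substituted carbon at carbon path, -0.3 kcal/mol, are about the same.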